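`CO[C:9](=[O:4])[N-:3][N+:2]#[C:8]c1ccc(C(F)(F)F)cc1>>CO[c:9]1[o:4][c:8](-c2ccc(C(F)(F)F)cc2)[n:2][n:3]1`

`CO[C:9](=[O:4])[N-:3][N+:2]#[C:8]c1ccccn1>>CO[c:9]1[o:4][c:8](-c2ccccn2)[n:2][n:3]1`

The two reactions shown share their class: either one, taken from left to right as drawn, is a ring closure of an N-acyl nitrile imine to a 1,3,4-oxadiazole.

Only the ring on C8 separates the 4-(trifluoromethyl)phenyl member from the 2-pyridyl member. In the 4-(trifluoromethyl)phenyl member it is a benzene ring with a trifluoromethyl group opposite the point of attachment; in the 2-pyridyl member it is a pyridine ring, joined through the carbon next to its nitrogen. On the left-hand side of both reactions stands an open chain: a methyl ester whose carbonyl carbon C9 carries the negatively charged N3, then the positively charged N2, tied by a triple bond to C8. The right-hand side is a neutral five-membered ring with two adjacent nitrogens and one oxygen. That ring closes through one new bond, C8-O4, which joins the carbonyl oxygen to the carbon at the other end of the chain. No two atoms bonded on the left-hand side come apart. C9-O4 drops to a single bond, N3-C9 rises to a double bond, and C8-N2, triple on the left-hand side, is a double bond on the right-hand side. The charges on N2 and N3 are gone. The changed ring sits directly on C8 on both sides, an atom whose bonds change. The trifluoromethyl group, at the opposite end of its benzene ring, stands away from all of those atoms.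

The same structures, optimised at B3LYP-D3(BJ)/def2-SVP, are used for both kinds of energy, and the harmonic frequencies come from that level; which member has the lower, that is the more negative, reaction energy is said only for differences above 1.0 kcal/mol; what is compared throughout is the reaction energy at B3LYP-D3(BJ)/def2-SVP in the gas phase; one definition serves both members: right-hand side less left-hand side, taken between the reactant and the product, each at its lowest located minimum; in the free energies the temperature is 298.15 K and each molecule is an ideal gas at 1 atm.

The 4-(trifluoromethyl)phenyl member's reaction energy in electronic energy amounts to -24.8 kcal/mol, the 2-pyridyl member's to -22.2 kcal/mol; the difference comes to 2.6 kcal/mol, and the lower value belongs to the 4-(trifluoromethyl)phenyl member.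

The reaction energies in free energy are -21.0 kcal/mol (the 4-(trifluoromethyl)phenyl member) and -18.7 kcal/mol (the 2-pyridyl member), so that the 4-(trifluoromethyl)phenyl member lies 2.3 kcal/mol lower.

Run the 2-pyridyl member's reaction forwards and the 4-(trifluoromethyl)phenyl member's backwards, on paper: the energy of that exchange is the 2-pyridyl member's reaction energy less the 4-(trifluoromethyl)phenyl member's.

The shifts from electronic energy to free energy are +3.8 kcal/mol (the 4-(trifluoromethyl)phenyl member) and +3.5 kcal/mol (the 2-pyridyl member); the difference between the two changes by 0.3 kcal/mol, from +2.6 kcal/mol to +2.3 kcal/mol.

From 53 reactions of this class 56 pairs were formed and counted: 0.3 kcal/mol is the median size of a difference's change, 3.7 kcal/mol that of a reaction energy's shift; in eight pairs out of ten the change is 0.7 kcal/mol or less; a lower member is named in electronic energy in 30 pairs; in free energy that member stays lower in 29, gives way in none, and the call is too close in 1; this pair is part of that count.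

In the case of one more pair from this class, take the difference in free energy to be its value in electronic energy: within 0.7 kcal/mol of that value eight times out of ten; in 29 of the 30 ranked pairs the lower member stays the same; the 0.3 kcal/mol of a difference compares with 3.7 kcal/mol for a reaction energy on its own: at least double; the accuracy of the harmonic treatment is not what these counts test.

This pair: a change of 0.3 kcal/mol in the difference, within the 0.7 kcal/mol that covers eight pairs in ten; the ranking is the same both times: the 4-(trifluoromethyl)phenyl member lies lower in electronic energy and in free energy.

How often such an estimate holds was counted on some computed cases of the class; for further cases it may hold less often.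

On the same geometries the more reliable ωB97M-V/def2-TZVP gives electronic reaction energies of -34.9 kcal/mol for the 4-(trifluoromethyl)phenyl member and -31.3 kcal/mol for the 2-pyridyl member.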